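Which bonds have to break, and which others change, in `C[C:2]1=[CH:3][CH:5]=[C:8](c2ccc(Cl)cc2)[CH2:4][S:1](=O)(=O)[CH2:9]1>>C[C:2](/[CH:3]=[CH:5]\[C:8](c1ccc(Cl)cc1)=[CH2:4])=[CH2:9].O=[S:1]=O`?

Two bonds have to break, C4-S1 and C9-S1, and both of them are bonds to the same sulfur atom. As drawn, from left to right, this step is a cheletropic loss of sulfur dioxide from a 2,7-dihydrothiepine 1,1-dioxide to a hexa-1,3,5-triene whose middle double bond is cis along the chain.

Let us read the structures patiently, one side of the arrow at a time. One molecule stands on the left, `C[C:2]1=[CH:3][CH:5]=[C:8](c2ccc(Cl)cc2)[CH2:4][S:1](=O)(=O)[CH2:9]1`, and two stand on the right. The reactant is a seven-membered ring that holds one sulfur atom and six carbon atoms. S1 carries two oxygen atoms, each drawn with a double bond, and its ring neighbours are the methylene carbons C4 and C9. C9 is joined to C2, which carries a methyl group and is drawn with a double bond to C3. C3 and C5 each bear one hydrogen and are joined by a single bond. C5 is drawn with a double bond to C8, and C8 carries a para-chlorophenyl group and is joined to C4.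

On the right, S1 and its two oxygen atoms make up sulfur dioxide, `O=S=O`. The other product is `[CH2:9]=[C:2](C)/[CH:3]=[CH:5]\[C:8](=[CH2:4])c1ccc(Cl)cc1`, an open chain that runs C9, C2, C3, C5, C8, C4, with a methylene group at each end. Each carbon-carbon link of this chain already stands in the ring, so the product side joins no new pair of atoms. The change lies in the bond types along the chain. C2-C9 rises to a double bond, C5-C3 rises to a double bond, and C4-C8 rises to a double bond. C3-C2 drops to a single bond, and C8-C5 drops to a single bond.

The energies are electronic, in the gas phase; a reaction energy is the difference between the separate, relaxed molecules of the two sides; one set of geometries, optimised at B3LYP-D3(BJ)/def2-SVP, serves both levels. This step's reaction energy is 22.3 kcal/mol at B3LYP-D3(BJ)/def2-SVP and 27.3 kcal/mol at ωB97M-V/def2-TZVP; the shift is +5.0 kcal/mol. In this class, with 137 steps counted, the same change of level shifts the reaction energy by +7.2 kcal/mol in the median, by +5.3 kcal/mol to +8.6 kcal/mol in eight of ten; this step is among those counted and lies under that span. For a further step in this class, the reaction energy at ωB97M-V/def2-TZVP is estimated as the one at B3LYP-D3(BJ)/def2-SVP plus 7.2 kcal/mol, give or take 1.9 kcal/mol (how far that span reaches from its median); what the margin covers is the shift's spread among the counted steps, not the error of either level. This step by the rule: 22.3 kcal/mol plus 7.2 kcal/mol comes to 29.5 kcal/mol; the calculation at ωB97M-V/def2-TZVP has 27.3 kcal/mol; the two values lie 2.2 kcal/mol apart, outside the margin.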